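To get from left to right in `c1coc([S@@:5]([S:3][CH3:2])=[O:6])c1>>[CH2:2]=[S:3].c1coc([S:5][OH:6])c1`, H2-O6 has to form, and H2-C2 and S3-S5 have to break. The methyl carbon C2 gives up H2 to O6, and C2-S3 rises to a double bond. The fragment holding C2 and S3 leaves as a small molecule of its own. The furan ring stays on S5, which ends up carrying O6 and H2 as a hydroxyl group. As drawn, from left to right, this step is a syn elimination of a thiosulfinate over five centres, giving a thiocarbonyl compound and a sulfenic acid.

Anyone planning around this molecule has three plain questions. How high is the barrier for this step? How much does that number differ from one level of theory to the next? And what is the energy gap between the two sides of the equation?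

The saddle point and the minima on both sides were optimised at B3LYP-D3(BJ)/def2-SVP, and each other level in this account is a single point on those geometries. Barriers are counted from the reactant at its lowest located minimum; unless something else is named they are given in electronic energy, in the gas phase, at B3LYP-D3(BJ)/def2-SVP.

Start with the level that produced the geometries: the calculation finds a barrier of 17.6 kcal/mol in electronic energy above the reactant at its lowest located minimum at B3LYP-D3(BJ)/def2-SVP in the gas phase. The first single point yields a barrier of 17.0 kcal/mol in electronic energy above the reactant at its lowest located minimum at B3LYP/def2-SVP//B3LYP-D3(BJ)/def2-SVP in the gas phase. The second yields a barrier of 18.4 kcal/mol in electronic energy above the reactant at its lowest located minimum at PBE0-D3(BJ)/def2-SVP//B3LYP-D3(BJ)/def2-SVP in the gas phase. The third yields a barrier of 21.0 kcal/mol in electronic energy above the reactant at its lowest located minimum at ωB97X-D/def2-SVP//B3LYP-D3(BJ)/def2-SVP in the gas phase.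

Now the two sides of the equation, with the levels taken in the same order. The starting entry is a reaction energy in electronic energy between the separate, relaxed molecules of the two sides at B3LYP-D3(BJ)/def2-SVP in the gas phase that comes to 16.2 kcal/mol. The first single point adds a reaction energy in electronic energy between the separate, relaxed molecules of the two sides at B3LYP/def2-SVP//B3LYP-D3(BJ)/def2-SVP in the gas phase that comes to 10.0 kcal/mol. From the second comes a reaction energy in electronic energy between the separate, relaxed molecules of the two sides at PBE0-D3(BJ)/def2-SVP//B3LYP-D3(BJ)/def2-SVP in the gas phase that comes to 19.4 kcal/mol. From the third comes a reaction energy in electronic energy between the separate, relaxed molecules of the two sides at ωB97X-D/def2-SVP//B3LYP-D3(BJ)/def2-SVP in the gas phase that comes to 13.2 kcal/mol.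

That leaves the differences in the barrier, each taken against the level that produced the geometries, and again in the same order. For the first single point, going from B3LYP-D3(BJ)/def2-SVP to B3LYP/def2-SVP//B3LYP-D3(BJ)/def2-SVP, in electronic energy in the gas phase, moves the barrier, counted from the reactant at its lowest located minimum, by 0.6 kcal/mol, which counts as about the same. For the second, going from B3LYP-D3(BJ)/def2-SVP to PBE0-D3(BJ)/def2-SVP//B3LYP-D3(BJ)/def2-SVP, in electronic energy in the gas phase, moves the barrier, counted from the reactant at its lowest located minimum, by 0.8 kcal/mol, which counts as about the same. And for the third, going from B3LYP-D3(BJ)/def2-SVP to ωB97X-D/def2-SVP//B3LYP-D3(BJ)/def2-SVP, in electronic energy in the gas phase, raises the barrier, counted from the reactant at its lowest located minimum, by 3.4 kcal/mol. Outside that comparison, ωB97M-V/def2-TZVP, which benchmarks usually find more accurate, gives this step a barrier of 29.5 kcal/mol and a reaction energy of +21.2 kcal/mol on the same geometries.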